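In `C[c:5]1[n:6][cH:8][cH:2][n:11][n:7]1` a methyl group sits on C5, which stands between the ring nitrogens N6 and N7, while C8 and C2 each carry one hydrogen and N11 is bonded to N7 and C2. In `NC(=O)[CH:4]=[CH2:9]` the amide group sits on C4, and C9 is the methylene end of the carbon-carbon double bond. The step joins these two partners: `C[c:5]1[n:6][cH:8][cH:2][n:11][n:7]1.NC(=O)[CH:4]=[CH2:9]>>C[C@:5]12[N:6]=[CH:8][C@H:2]([N:11]=[N:7]1)[CH2:9][C@@H:4]2C(N)=O`. C5 and C2 stand at opposite corners of the six-membered ring, with N6 and C8 on one side and N7 and N11 on the other. The two alkene carbons attach at these corners: C4 to C5 and C9 to C2. Two bonds form, C5-C4 and C2-C9, and no bond breaks. So the amide-bearing carbon ends up bonded to the methyl-bearing carbon, and the methylene end ends up bonded to the ring carbon that keeps its hydrogen. In the product C5 carries the methyl group, N6, N7 and C4; C2 carries its hydrogen, C8, N11 and C9. In the old ring, C5-N7, C5-N6, N11-C2 and C8-C2 each drop to a single bond, and N7-N11 and N6-C8 each rise to a double bond. C4-C9 drops to a single bond as well. The product is a bicycle with bridgeheads C5 and C2, linked by three bridges of two atoms each: N6 and C8, N7 and N11, C4 and C9. Each of its three rings is six-membered, and N7 and N11 stay in the structure as a double-bonded bridge. How high is the barrier to this one step?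

No structure was relaxed in a solvent: each number there rests on single points at the gas-phase geometries and is set against the gas phase; energies are electronic, at B3LYP-D3(BJ)/def2-SVP, the barrier counted from the complex of the two partners; 0.5 kcal/mol or less counts as about the same. For this step the calculation finds a barrier of 23.1 kcal/mol in the gas phase. In acetonitrile the conductor-like model lowers the barrier by 0.2 kcal/mol and SMD raises it by 0.4 kcal/mol: both count as about the same as in the gas phase. In toluene the conductor-like model lowers the barrier by 0.1 kcal/mol and SMD raises it by 1.6 kcal/mol: the first counts as about the same as in the gas phase. Acetonitrile and toluene leave the barrier about where the other does, 0.1 kcal/mol apart, both in the conductor-like model. By charge is meant the IAO charge. The labelled atoms as drawn are the ring atoms C5, N6, C8, C2, N11 and N7 and the alkene carbons C4 and C9; at them C5-C4 and C2-C9 form, C4-C9, C5-N7, C5-N6, N11-C2 and C8-C2 each drop to a single bond, and N7-N11 and N6-C8 each rise to a double bond. Signs aside, the labelled atoms bear about as much charge at the transition state as at the reactant end of the path. In every 100 steps computed alike whose labelled atoms bear about as much charge, signs aside, at the transition state, acetonitrile in the conductor-like model lowers the barrier in 48, raises it in 17 and leaves it about the same in 35: this step belongs to the 35 with about the same barrier; in SMD acetonitrile leaves this step's barrier about the same.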